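The bonds to make and break, read off `CC[C:3](=[O:8])[CH-:7][N+:5]#[C:9]c1ccccc1Cl>>CC[c:3]1[o:8][c:9](-c2ccccc2Cl)[n:5][cH:7]1`: C9-O8 forms and no bond breaks. As drawn, from left to right, this step is a ring closure of a C-acyl nitrile ylide to an oxazole.

Now what sits around the reacting atoms. C3 bears the ethyl group, is double-bonded to O8 and is singly bonded to C7. C7 carries one hydrogen and the formal negative charge. N5 holds the formal positive charge and is triple-bonded to C9, and C9 bears the phenyl ring with its chlorine on the ortho carbon. So O8 and C9 are the two ends of the open chain O8, C3, C7, N5, C9, and joining them closes the ring. The product holds a five-membered ring. Between the two drawings, C3-O8 drops to a single bond and C7-C3 rises to a double bond, while C9-N5 goes from triple to double.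

Open questions for the saddle point: how close has O8 come to C9, how much of the new bond exists there, and do the neighbouring bonds still look like the reactant's? The optimised structure has C9-O8 measuring 2.48 Å at the transition state, against C9-O8 measuring 1.37 Å at the product end of the path. The charges are IAO charges and the bond orders are of Wiberg's kind, in the IAO basis. Here the calculation finds a C9-O8 bond order of 0.17 at the transition state, and C9-O8 has covered 11% of the way to its product bond order. The neighbours show a C3-O8 bond order of 1.60, a C7-C3 bond order of 1.23 and a C9-N5 bond order of 2.20.

Does charge pass from O8 to C9 on the way up? O8 carries a charge of -0.50 e on O8 at the reactant end of the path and a charge of -0.50 e on O8 at the transition state. C9 carries a charge of 0.17 e on C9 at the reactant end of the path and a charge of 0.21 e on C9 at the transition state.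

Where on the path does all this lie? The transition state is early.

Now the height. The setting, unless another is named: electronic energy, B3LYP-D3(BJ)/def2-SVP, the gas phase, with a barrier measured from the minimum at the reactant end of the path. With the saddle point and the minima on both sides kept as optimised at B3LYP-D3(BJ)/def2-SVP, the barrier in electronic energy above the minimum at the reactant end of the path in the gas phase comes to 1.3 kcal/mol at B3LYP-D3(BJ)/def2-SVP, 2.5 kcal/mol at M06-2X/def2-TZVP, 1.4 kcal/mol at ωB97X-D/6-311+G(d,p) and 1.8 kcal/mol at ωB97X-D/def2-TZVP.

What about a continuum of acetonitrile around the molecule? The barrier, counted from the reactant at its lowest located minimum, rises by 1.4 kcal/mol on the way from the gas phase into the SMD (solvation model based on density) continuum model of acetonitrile, at B3LYP-D3(BJ)/def2-SVP, in electronic energy.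

Where does the step end? The ring closure ends with a reaction energy that comes to -36.4 kcal/mol between the minima at the two ends of the path, in electronic energy at B3LYP-D3(BJ)/def2-SVP in the gas phase. B3LYP-D3(BJ)/def2-SVP puts this step's reaction energy too high: on the same geometries ωB97M-V/def2-TZVP gives -44.9 kcal/mol.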